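Read the two reactions as drawn. In `Cc1ccc([CH2:3][CH2:2][Se@@:4](C)=[O:1])cc1>>Cc1ccc([CH:3]=[CH2:2])cc1.C[Se:4][OH:1]` a 4-methylphenyl group sits on C3. In `CC(=O)N[CH2:3][CH2:2][Se@@:4](C)=[O:1]>>CC(=O)N[CH:3]=[CH2:2].C[Se:4][OH:1]` an acetamido group sits on that same carbon, bonded to it through its nitrogen. In both molecules C3 carries H3, its neighbour C2 is bonded to Se4, and Se4 bears a methyl group and O1. The two molecules are identical in everything beyond the group on C3.

Which bonds must change? H3-O1 forms, while H3-C3 and C2-Se4 break, C3-C2 rises to a double bond, and Se4-O1 drops to a single bond. The molecule `C[Se]O` leaves, along with the alkene `[CH2:2]=[CH:3]c1ccc(C)cc1` or `[CH2:2]=[CH:3]NC(C)=O`. The varied group therefore stands directly on a reacting atom, the carbon that gives up H3.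

Which member should have the lower barrier? The forecaster reasoned that C3 would carry partial negative character at the transition state. It reasoned that the ring of the 4-methylphenyl group would spread that character and conjugate with the forming double bond. The forecaster thought the acetamido nitrogen would repel that charge. It reasoned that the nitrogen lone pair would be tied up in the amide and would donate weakly into the alkene. So the 4-methylphenyl member should have the lower barrier, and the forecaster also guessed a size for the gap.

Barriers are counted from the reactant at its lowest located minimum; unless something else is named they are given in electronic energy, in the gas phase, at ωB97M-V/def2-TZVP//B3LYP-D3(BJ)/def2-SVP. The blind forecast that the 4-methylphenyl member would have the lower barrier holds: the barrier in electronic energy above the reactant at its lowest located minimum at ωB97M-V/def2-TZVP//B3LYP-D3(BJ)/def2-SVP in the gas phase for the 4-methylphenyl member, 25.8 kcal/mol, is lower than that for the acetamido member, 30.0 kcal/mol. As for the size of the gap, the blind forecast of 4.0 kcal/mol for the gap by which the 4-methylphenyl member would lie below the other, both barriers taken in electronic energy above the reactant at its lowest located minimum at ωB97M-V/def2-TZVP//B3LYP-D3(BJ)/def2-SVP in the gas phase, came out 0.2 kcal/mol too small, which counts as a hit.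

How large is the effect of the change? In the calculation, the barrier in electronic energy above the reactant at its lowest located minimum at ωB97M-V/def2-TZVP//B3LYP-D3(BJ)/def2-SVP in the gas phase of the 4-methylphenyl member lies 4.2 kcal/mol below that of the acetamido member. A second pair of barriers belongs beside it: the barrier in electronic energy above the reactant at its lowest located minimum at B3LYP-D3(BJ)/def2-SVP in the gas phase for the acetamido member, 22.0 kcal/mol, is higher than that for the 4-methylphenyl member, 19.6 kcal/mol.

Now the transition states, starting at the carbon that bears the group. How does the moving hydrogen H3 sit between C3 and O1? The bond orders are of Wiberg's kind, in the IAO basis, at B3LYP-D3(BJ)/def2-SVP. The optimised structures show H3-O1 at 1.30 Å and H3-C3 at 1.33 Å and C2-Se4 at 2.39 Å at the transition state of the 4-methylphenyl member, beside H3-O1 at 1.28 Å and H3-C3 at 1.34 Å and C2-Se4 at 2.46 Å at the transition state of the acetamido member. At the transition state of the 4-methylphenyl member, H3-C3 and H3-O1 are about equally far along, and H3-C3 and H3-O1 are about equally far along at the transition state of the acetamido member. The two members are about the same in the H3-O1 distance, the H3-C3 distance, the mean share of their change in bond order that the three forming and breaking bonds have made and the synchronicity, all at the transition state. The transition state is central in both members.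

Where does the step end? For the finished step, the reaction energy in electronic energy between the separate, relaxed molecules of the two sides at ωB97M-V/def2-TZVP//B3LYP-D3(BJ)/def2-SVP in the gas phase for the acetamido member, 0.6 kcal/mol, is lower than that for the 4-methylphenyl member, 2.1 kcal/mol.

The remaining bond is C2-Se4, the link from the carbon skeleton to selenium. C2-Se4 at the transition state of the 4-methylphenyl member, 2.39 Å, is shorter than that bond at the transition state of the acetamido member, 2.46 Å. How do the barrier and the C2-Se4 distance at the transition state go together in this pair?

In this pair the lower barrier in electronic energy above the reactant at its lowest located minimum at ωB97M-V/def2-TZVP//B3LYP-D3(BJ)/def2-SVP in the gas phase goes with the shorter C2-Se4 distance at the transition state.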